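What can be read off the drawings before any number is asked for? The methyl member is `C#[C:9][O:4][C:2](=O)[O:8]C`, the hydroxy member `C#[C:9][O:4][C:2](=O)[O:8]O`. In each, C2 is a carbonyl carbon bonded to O4 and to O8, and O4 carries the alkyne carbon C9. On the product side O8 sits on C9 and carbon dioxide stands apart: O8-C9 forms, O4-C9 breaks, C2-O8 breaks. The reacting atoms make a ring of four at the saddle point. The one change is the group on O8, a methyl carbon or a hydroxy oxygen. It stands directly on an atom that exchanges one bond for another.

What would one make of that without numbers? The forecaster reasoned that an oxygen bonded to a second oxygen binds the carbonyl carbon more weakly, and that stretching this bond should cost less. It reasoned that such an oxygen should also attack the alkyne carbon more readily. The forecaster thought that the methoxy oxygen would stabilise its reactant by donation into the carbonyl group. The hydroxy member was therefore expected to have the lower barrier.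

An energy needs its convention: the level is B3LYP-D3/TZVP in the gas phase and the energies are given in electronic energy, unless something else is named; a barrier is counted from the reactant as the data set optimised it on its own. The energies are the RGD1 data set's own, at B3LYP-D3/TZVP; the set assigned each saddle point to its reaction with a trained classifier and reports no path followed from any of them at a DFT level; bond orders and charges are ours, at B3LYP-D3(BJ)/def2-SVP on the data set's geometries. On the two barriers: the blind forecast that the hydroxy member would have the lower barrier does not hold: the barrier in electronic energy at B3LYP-D3/TZVP in the gas phase (above the reactant as the data set optimised it on its own) for the methyl member, 62.1 kcal/mol, and that for the hydroxy member, 63.0 kcal/mol, are about the same. The calculation gives the gap itself: the barrier in electronic energy at B3LYP-D3/TZVP in the gas phase (above the reactant as the data set optimised it on its own) of the hydroxy member and that of the methyl member lie 0.9 kcal/mol apart, which counts as about the same.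

What has to be known next is each saddle point, bond by bond. A word on terms: by bond order is meant the Wiberg bond order in the IAO basis, at B3LYP-D3(BJ)/def2-SVP on the data set's geometries. The varied group stands on O8. The bond to ask about is C2-O8. By the calculation, C2-O8 at the transition state of the hydroxy member, 1.61 Å, is longer than that bond at the transition state of the methyl member, 1.52 Å, and the share of its change in bond order that C2-O8 has made at the transition state of the methyl member, 35%, is smaller than that at the transition state of the hydroxy member, 43%. Then the other bond of O8, which is O8-C9. Here the calculation gives that O8-C9 at the transition state of the hydroxy member, 1.61 Å, is longer than that bond at the transition state of the methyl member, 1.55 Å, and the share of its change in bond order that O8-C9 has made at the transition state of the methyl member, 57%, is larger than that at the transition state of the hydroxy member, 51%. What of the bond that does not touch O8? The calculation finds that the two members are about the same in the O4-C9 distance and the share of its change in bond order that O4-C9 has made, all at the transition state.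

How do the bonds stand against each other inside one member? In the methyl member, O4-C9 at the transition state of the methyl member, 1.61 Å, is longer than O8-C9, 1.55 Å, and O4-C9 at the transition state of the methyl member, 1.61 Å, is longer than C2-O8, 1.52 Å. In the hydroxy member, O8-C9 at the transition state of the hydroxy member, 1.61 Å, and O4-C9, 1.62 Å, are about the same, and O4-C9 at the transition state of the hydroxy member, 1.62 Å, and C2-O8, 1.61 Å, are about the same. The calculation adds that at the transition state of the hydroxy member, O4-C9 and C2-O8 are about equally far along. On where the saddle points sit: the transition state is central in both members.

What remains is the energy of the product side, and the calculation gives that the reaction energy in electronic energy at B3LYP-D3/TZVP in the gas phase (between the molecules of the two sides, each as the data set optimised it on its own) for the methyl member, -11.8 kcal/mol, is higher than that for the hydroxy member, -16.0 kcal/mol.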